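`FC(F)(F)/[CH:1]=[CH:6]/[CH2:3][Si:2](F)(F)F>>FC(F)(F)[C@@H:1]([CH:6]=[CH2:3])[Si:2](F)(F)F`

`F[Si:2](F)(F)[CH2:3]/[CH:6]=[CH:1]/c1cccnc1>>F[Si:2](F)(F)[C@@H:1](c1cccnc1)[CH:6]=[CH2:3]`

Each of the two reactions drawn here, read from left to right, is a 1,3-silyl shift of an allylsilane.

The reacting core is common to the trifluoromethyl member and the 3-pyridyl member: silicon Si2, carrying three fluorine atoms, is bound to the methylene carbon C3; C3 is joined to C6, and C6 is double-bonded to C1. C6 and C1 each carry one hydrogen, and the double bond is drawn trans. In both reactions, Si2-C1 forms and Si2-C3 breaks. C3-C6 rises to a double bond, and C6-C1 drops to a single bond. The one group that differs stands directly on C1, an atom that gains a bond to Si2. In the trifluoromethyl member, this group is a carbon bearing three fluorine atoms. In the 3-pyridyl member, it is a pyridine ring of six atoms, one of them nitrogen, attached through the ring carbon at position three counted from that nitrogen. Each product has a terminal vinyl group, with C3 as its methylene end and C6 as the carbon attached to C1. C1 is now a stereocentre bearing hydrogen, Si2 with its three fluorine atoms, C6 and the varied group.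

For either member a barrier is the height above the reactant at its lowest located minimum; no lower barrier is named where the two lie within 1.0 kcal/mol; all barriers here are electronic energies in the gas phase; one set of geometries, from B3LYP-D3(BJ)/def2-SVP, serves both levels.

At B3LYP-D3(BJ)/def2-SVP one finds a barrier of 46.5 kcal/mol for the trifluoromethyl member and of 47.6 kcal/mol for the 3-pyridyl member; between the two lies a gap of 1.1 kcal/mol, the trifluoromethyl member being the lower.

The barriers at ωB97M-V/def2-TZVP are 46.5 kcal/mol for the trifluoromethyl member and 48.0 kcal/mol for the 3-pyridyl member: the two lie 1.5 kcal/mol apart, and the trifluoromethyl member has the lower barrier.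

With the change of level the trifluoromethyl member's barrier moves by 0.0 kcal/mol and the 3-pyridyl member's by +0.4 kcal/mol; the gap, the 3-pyridyl member's barrier less the trifluoromethyl member's, goes from +1.1 kcal/mol to +1.5 kcal/mol: a move of 0.4 kcal/mol.

Across 257 counted pairs of 198 reactions in this class, barriers move by 0.8 kcal/mol in the median, gaps by 0.5 kcal/mol, each taken without its sign; in eight of ten pairs the gap moves by 1.5 kcal/mol at most; among the 166 pairs with a called gap at B3LYP-D3(BJ)/def2-SVP the order is the same at ωB97M-V/def2-TZVP for 142, the other way round for none and too close to call for 24; this pair is one of those counted.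

For a further pair of this class, take the gap at B3LYP-D3(BJ)/def2-SVP as the estimate of the gap at ωB97M-V/def2-TZVP, usually to within 1.5 kcal/mol; against a gap's 0.5 kcal/mol, a barrier's own median move is 0.8 kcal/mol: more, but not twice as much; the 1.5 kcal/mol comes from the spread of the gaps' moves and says nothing of the error of either level.

Here the gap moves by 0.4 kcal/mol, which is within the allowance of 1.5 kcal/mol; and the order stands: the lower barrier is the trifluoromethyl member's at B3LYP-D3(BJ)/def2-SVP and at ωB97M-V/def2-TZVP.

How often such an estimate holds was counted on some computed cases of the class; for further cases it may hold less often.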